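Which bonds have to be made and broken between the named atoms of `[BH3-:1][NH3+:8].C[C:4](c1cccc(C(F)(F)F)c1)=[O:6]>>[BH2:1][NH2:8].C[C@@H:4](c1cccc(C(F)(F)F)c1)[OH:6]`? The step drawn here, read from left to right, is a transfer of two hydrogens from an amine borane to a carbonyl group. Two bonds form, H8-O6 and H1-C4, and two break, H8-N8 and B1-H1.

What sits at the reacting atoms of the amine borane? B1 is bonded to N8. B1 carries H1, two other hydrogens and a formal negative charge. N8 carries H8, two other hydrogens and a formal positive charge.

What sits at the reacting atoms of the partner? This molecule is a ketone. Its carbonyl carbon C4 is double-bonded to O6 and bears a methyl group and a benzene ring, and that ring has a trifluoromethyl group meta to C4.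

Where does each hydrogen end up? H8 passes from N8 to O6, and H1 passes from B1 to C4. C4-O6 drops to a single bond.

What is new in the products? The ketone has become an alcohol: C4 now bears the former H1 and is a stereocentre, drawn as one enantiomer, and O6 is a hydroxyl oxygen carrying the former H8. In the boron compound, B1 and N8 each bear two hydrogens, and the formal charges are gone.

Electronic energies in the gas phase, barriers from the separated molecules; both levels on geometries from B3LYP-D3(BJ)/def2-SVP. +5.3 kcal/mol: by so much this step's barrier moves from B3LYP-D3(BJ)/def2-SVP, 2.5 kcal/mol, to ωB97M-V/def2-TZVP, 7.8 kcal/mol. That move has a median of +5.4 kcal/mol in its class (53 steps computed alike) and runs from +5.1 kcal/mol to +6.2 kcal/mol in eight of ten: this step lies inside that span. A next step of this class computed alike: its barrier at B3LYP-D3(BJ)/def2-SVP plus the class's median, give or take 0.8 kcal/mol, is what to expect at ωB97M-V/def2-TZVP: it held in eight of ten or more of these steps. On this step itself the barrier at B3LYP-D3(BJ)/def2-SVP lies 5.3 kcal/mol from the one at ωB97M-V/def2-TZVP; the median added brings it to 7.9 kcal/mol, 0.1 kcal/mol away: within the allowance. This step is one of the 53 steps counted.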